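The azide `C=C[N:1]=[N+:5]=[N-:7]` carries a vinyl group on N1, and N5 stands between N1 and the terminal N7. The alkene `C/[CH:4]=[CH:9]\OC(F)(F)F` carries a methyl group on C4 and a trifluoromethoxy group on C9. The step as drawn is `C=C[N:1]=[N+:5]=[N-:7].C/[CH:4]=[CH:9]\OC(F)(F)F>>C=C[N:1]1[N:5]=[N:7][C@@H:4](C)[C@H:9]1OC(F)(F)F`. As drawn, from left to right, this step is a 1,3-dipolar cycloaddition of an azide to an alkene. Two bonds form, N1-C9 and N7-C4. C9-C4 drops to a single bond, and N1-N5 drops to a single bond. The product `C=C[N:1]1[N:5]=[N:7][C@@H:4](C)[C@H:9]1OC(F)(F)F` holds a five-membered ring, with the vinyl group still on N1.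

The forecaster reasoned that the barrier would be set by the energy needed to bend the azide and distort the alkene. It expected overlap of the frontier orbitals to offset part of that cost. The forecaster reasoned that the oxygen on C9 would raise the filled orbital of the alkene. The trifluoromethyl group should temper that donation and leave the alkene only modestly activated. The vinyl group was thought by the forecaster to stabilise the azide slightly. The reaction should release energy, since two sigma bonds would replace two pi bonds. The forecaster expected the new ring and the lost conjugation of the oxygen to limit that gain.

Unless something else is named, an energy here is an electronic energy at ωB97M-V/def2-TZVP on geometries from B3LYP-D3(BJ)/def2-SVP in the gas phase and a barrier is counted from the separated molecules. The calculation gives a barrier of 21.6 kcal/mol at ωB97M-V/def2-TZVP//B3LYP-D3(BJ)/def2-SVP in the gas phase, in electronic energy, above the separated molecules. The blind forecast of 22.0 kcal/mol for the barrier in electronic energy above the separated molecules at ωB97M-V/def2-TZVP//B3LYP-D3(BJ)/def2-SVP in the gas phase lies 0.4 kcal/mol over the calculated value and counts as a hit.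

This is the bare electronic figure for the saddle point, and other kinds of energy can be counted from the same structures. Zero-point energy is the vibrational energy that a molecule keeps even in its lowest state. With that term included, the saddle point stands at a barrier of 22.6 kcal/mol at ωB97M-V/def2-TZVP//B3LYP-D3(BJ)/def2-SVP in the gas phase, in electronic energy with zero-point energy, above the separated molecules. Enthalpy brings a barrier of 22.0 kcal/mol at ωB97M-V/def2-TZVP//B3LYP-D3(BJ)/def2-SVP in the gas phase, in enthalpy, above the separated molecules. Free energy brings a barrier of 35.3 kcal/mol at ωB97M-V/def2-TZVP//B3LYP-D3(BJ)/def2-SVP in the gas phase, in free energy (harmonic, 1 atm), above the separated molecules. A separate treatment of the low modes yields a barrier of 36.1 kcal/mol at ωB97M-V/def2-TZVP//B3LYP-D3(BJ)/def2-SVP in the gas phase, in free energy (low modes after Grimme, 1 atm), above the separated molecules. The other standard state yields a barrier of 33.4 kcal/mol at ωB97M-V/def2-TZVP//B3LYP-D3(BJ)/def2-SVP in the gas phase, in free energy (harmonic, 1 M), above the separated molecules. With that standard state and the low modes treated apart, the step has a barrier of 34.2 kcal/mol at ωB97M-V/def2-TZVP//B3LYP-D3(BJ)/def2-SVP in the gas phase, in free energy (low modes after Grimme, 1 M), above the separated molecules. Going from electronic energy to free energy (low modes after Grimme, 1 M) at B3LYP-D3(BJ)/def2-SVP in the gas phase raises the barrier, counted from the separated molecules, by 12.6 kcal/mol.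

The level of theory is the next thing to vary, on unchanged geometries. One set of structures, the saddle point and the minima on both sides as optimised at B3LYP-D3(BJ)/def2-SVP, gives a barrier in electronic energy above the separated molecules in the gas phase of 14.6 kcal/mol at B3LYP-D3(BJ)/def2-SVP, 19.8 kcal/mol at B3LYP/6-31G(d), 20.6 kcal/mol at M06-2X/6-311+G(d,p), 18.3 kcal/mol at M06-2X/6-31G(d) and 21.6 kcal/mol at ωB97M-V/def2-TZVP. Taking the geometry's own level as reference, from B3LYP-D3(BJ)/def2-SVP to B3LYP/6-31G(d)//B3LYP-D3(BJ)/def2-SVP the barrier, counted from the separated molecules, rises by 5.2 kcal/mol; both barriers are in electronic energy in the gas phase. Likewise, from B3LYP-D3(BJ)/def2-SVP to M06-2X/6-31G(d)//B3LYP-D3(BJ)/def2-SVP the barrier, counted from the separated molecules, rises by 3.7 kcal/mol; both barriers are in electronic energy in the gas phase. In the same way, from B3LYP-D3(BJ)/def2-SVP to M06-2X/6-311+G(d,p)//B3LYP-D3(BJ)/def2-SVP the barrier, counted from the separated molecules, rises by 6.0 kcal/mol; both barriers are in electronic energy in the gas phase.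

The step leads on to the ring. It has a -35.0 kcal/mol reaction energy at ωB97M-V/def2-TZVP//B3LYP-D3(BJ)/def2-SVP in the gas phase, in electronic energy, between the separate, relaxed molecules of the two sides. The blind forecast of -20.0 kcal/mol for the reaction energy in electronic energy between the separate, relaxed molecules of the two sides at ωB97M-V/def2-TZVP//B3LYP-D3(BJ)/def2-SVP in the gas phase lies 15.0 kcal/mol over the calculated value. The path shows a -29.7 kcal/mol reaction energy at ωB97M-V/def2-TZVP//B3LYP-D3(BJ)/def2-SVP in the gas phase, in electronic energy, between the minima at the two ends of the path. The geometry's own level gives a -24.7 kcal/mol reaction energy at B3LYP-D3(BJ)/def2-SVP in the gas phase, in electronic energy, between the minima at the two ends of the path.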